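I begin with the step itself. `[Pd+:5]<-1(<-[P:6](c2ccccc2)(CCC[P:4]1(c1ccccc1)c1ccccc1)c1ccccc1)[CH2:1][CH2:3]c1c(Cl)c(Cl)cc2n(c(=O)c(=O)[nH]c21)O>>[PdH+:5]<-1<-2(<-[CH2:1]=[CH:3]1c1c3[nH]c(c(n(c3cc(Cl)c1Cl)O)=O)=O)<-[P:6](c1ccccc1)(c1ccccc1)CCC[P:4]2(c1ccccc1)c1ccccc1` An arrow shows a ligand atom that lends electrons to the metal, and neighbouring carbons with arrows are held side-on as one unit. I start at the far end, at the nitrogen with its hydroxyl group. It sits in a ring with two neighbouring carbonyl groups and a second nitrogen that carries hydrogen. A benzene ring is fused to that ring. Two chlorines stand on adjacent carbons there, and one ring carbon keeps its hydrogen. The ring carbon para to that one carries C3. C3 carries H3 and C1, and C1 sits on Pd5. I have reached the metal. What else does it hold? In the starting complex Pd5 holds bis(diphenylphosphino)propane. At the start H3 and C3 are held by Pd5 in an agostic contact, which the drawing leaves out. The complex is a singly charged cation, computed without a counterion. The step is the loss of a beta hydrogen from a cationic palladium alkyl to the metal. By the drawing, Pd5-H3 forms, and C3-H3 breaks; C3 joins Pd5 as part of the bound alkene. The energies and coordinates rest on a neural network potential, OrbMol v2.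

The forecaster saw the structures, the kind of step and a remark on the starting form, and no number. It reasoned that the start was already an agostic cation, with the C3-H3 bond leaning into the open site, so much of the cost of bringing H3 to the metal had been paid and the barrier had to be small. It took the wide-biting chelate to hold a square-planar frame and to make the cationic metal electron-rich enough to accept the hydride. Yet the forming hydride lay opposite P4, and it judged that two strong donors facing each other carried a penalty, one that left the hydride-olefin form a little above the agostic one. It saw the aryl ring on C3 twisted by its chlorine and ring amide flank, which gave the new double bond little stabilisation, and it thought the electron-poor dione made the olefin a weaker donor though a better acceptor from the metal. Crowding from the phenyl groups on phosphorus counted against a tight hold on the olefin, so it settled on a gently uphill step. It placed the saddle point late, near the product in energy, with the hydride almost fully formed on Pd5 and C3-H3 largely broken.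

Now I turn to the calculation. At the start C1 stands across Pd5 from P6, at the end the former H3 from P4, and no rearranged form was computed. OrbMol v2 approximates ωB97M-V/def2-TZVPD; a small network taught at that level on similar steps corrected its electronic energies. I take the energies first. Energies are gas-phase electronic energy, measured from the starting form. What does the step cost me? I read a climb of 5.5 kcal/mol to the saddle point. The barrier rests on a single initial conformer. The forecast of 5.5 kcal/mol for the barrier met the computed value. Counted from the start, the final form is 3.6 kcal/mol higher. The guess for the end minus the start, 3.5 kcal/mol, came out 0.1 kcal/mol too low. In one direction, forward or back, the barrier lies near the method's error. The electronic energies contain no zero-point energy, and a hydrogen moves in this step.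

Then I follow the atoms. I watch H3 leave its carbon. C3-H3 is 1.19 Å in the first minimum and 1.71 Å at the saddle point. For C3-H3 at the saddle point the forecast came to 1.50 Å, 0.21 Å too short. I turn to its new partner. Pd5-H3 goes from 1.59 Å at the saddle to 1.57 Å in the second minimum. For Pd5-H3 in the transition structure the guess stood at 1.60 Å, 0.01 Å too long. Now I look at the carbons on the metal. Pd5-C3 is 2.36 Å in the first minimum and 2.29 Å in the transition structure. At the transition state Pd5-C1 measures 2.16 Å; it is 2.04 Å in the first minimum and 2.32 Å in the second minimum. C1-C3 is 1.50 Å in the first minimum, 1.41 Å at the transition state and 1.36 Å in the second minimum. I finish with the phosphorus arms. At the transition state Pd5-P4 measures 2.34 Å; it is 2.26 Å in the first minimum and 2.38 Å in the second minimum. At the transition state Pd5-P6 is 2.30 Å; it is 2.36 Å in the first minimum and 2.26 Å in the second minimum. I mark one limit before I stop. This is a single step of the cycle, from a complex treated as already formed.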